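Notes to self on `CC(=O)O/[CH:9]=[CH:2]/[CH:1]=[CH2:4].O=C[CH:7]=[CH2:3]>>CC(=O)O[C@@H:9]1[CH:2]=[CH:1][CH2:4][C@H:7](C=O)[CH2:3]1`. Start with what sits where. In `CC(=O)O/[CH:9]=[CH:2]/[CH:1]=[CH2:4]` the acetoxy oxygen is attached to C9, one end of the four-carbon chain C9, C2, C1, C4; the other end, C4, is a plain methylene. In `O=C[CH:7]=[CH2:3]` the aldehyde group hangs on C7, and C3 is the unsubstituted methylene end. The product `CC(=O)O[C@@H:9]1[CH:2]=[CH:1][CH2:4][C@H:7](C=O)[CH2:3]1` is a six-membered carbocycle that carries the acetoxy group on C9 and the aldehyde group on C7.

Bond bookkeeping from the drawings. C4-C7 forms and C9-C3 forms, so the ring closes. C1-C2 rises to a double bond. C4-C1 drops to a single bond, C2-C9 drops to a single bond, and C7-C3 drops to a single bond. At the transition state the reacting atoms make a ring of six atoms, the approach is endo, and the four-carbon chain is s-cis.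

Now the point of these notes. How high is the barrier of this one saddle point? Which number do I quote when someone asks for it, and how does that number move when the same geometries are evaluated in another way?

Convention before any number: energies are given in electronic energy at ωB97M-V/def2-TZVP//B3LYP-D3(BJ)/def2-SVP in the gas phase, unless something else is named, and a barrier is counted from the separated molecules.

For this saddle point, the barrier in electronic energy above the separated molecules in the gas phase, always with the saddle point and the minima on both sides as optimised at B3LYP-D3(BJ)/def2-SVP, comes to 9.1 kcal/mol at B3LYP-D3(BJ)/def2-SVP, 14.8 kcal/mol at M06-2X/def2-TZVP, 7.3 kcal/mol at PBE0-D3(BJ)/def2-SVP and 15.8 kcal/mol at ωB97M-V/def2-TZVP.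

Next, each shift against the geometry's own level, so I can find it again quickly. For the one functional, in electronic energy in the gas phase, the change from B3LYP-D3(BJ)/def2-SVP to M06-2X/def2-TZVP//B3LYP-D3(BJ)/def2-SVP raises the barrier, counted from the separated molecules, by 5.7 kcal/mol. For the other, in electronic energy in the gas phase, the change from B3LYP-D3(BJ)/def2-SVP to PBE0-D3(BJ)/def2-SVP//B3LYP-D3(BJ)/def2-SVP lowers the barrier, counted from the separated molecules, by 1.9 kcal/mol.

What does the medium do to the same quantity? For toluene, going from the gas phase to a conductor-like polarizable continuum model of toluene at B3LYP-D3(BJ)/def2-SVP, in electronic energy, moves the barrier, counted from the separated molecules, by 0.3 kcal/mol, which counts as about the same. For acetonitrile, going from the gas phase to a conductor-like polarizable continuum model of acetonitrile at B3LYP-D3(BJ)/def2-SVP, in electronic energy, moves the barrier, counted from the separated molecules, by 0.6 kcal/mol, which counts as about the same.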